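Bonds to be made, bonds to be broken, each by its atom labels: that is where you start, with this reaction in front of you: `C1CC1[N+:6](=[CH2:4])[O-:9].O=C1OC[CH:5]=[CH:8]1>>O=C1OC[C@H:5]2[CH2:4][N:6](C3CC3)[O:9][C@@H:8]12`. As drawn, from left to right, this step is a 1,3-dipolar cycloaddition of a nitrone to an alkene.

What does the nitrone bring? It has a methylene carbon, C4, double-bonded to N6. N6 holds the formal positive charge and also carries a cyclopropyl ring, and O9, attached to N6, holds the formal negative charge. And the alkene? Its double bond joins C5 and C8, and it lies inside a five-membered ring, a cyclic ester. Walk round that ring and you see that C8 is joined to the carbonyl carbon, that carbon to the ring oxygen, the ring oxygen to a methylene carbon, and that methylene carbon to C5. C5 and C8 each carry one hydrogen.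

Which bonds have to be made? There are two: C4-C5 forms, and O9-C8 forms. You join the carbon end of the nitrone to the alkene carbon next to the ring methylene, and its oxygen end to the alkene carbon next to the carbonyl group. What has to be broken? As drawn, no bond is lost outright. C4-N6 drops to a single bond, and C5-C8 drops to a single bond. What do the reacting atoms look like at the saddle point? There they form a ring of five atoms, and the transition state is exo.

What is new in the product? You now have a new five-membered ring of C4, C5, C8, O9 and N6, fused to the cyclic ester through C5 and C8. N6 is neutral and keeps its cyclopropyl ring, and C5 and C8 are stereocentres as drawn.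

Counted from the separated molecules: electronic energies, gas phase, geometries from B3LYP-D3(BJ)/def2-SVP throughout. From B3LYP-D3(BJ)/def2-SVP to B3LYP-D3(BJ)/def2-TZVP this step's barrier goes from 7.7 kcal/mol to 13.0 kcal/mol: by +5.3 kcal/mol. For that change the class's median is +5.5 kcal/mol over 299 steps computed alike; eight of ten lie between +4.3 kcal/mol and +6.6 kcal/mol; this step lies inside that span. A next step of this class computed alike: its barrier at B3LYP-D3(BJ)/def2-SVP plus the class's median, give or take 1.2 kcal/mol, is what to expect at B3LYP-D3(BJ)/def2-TZVP: it held in eight of ten or more of these steps. On this step itself 7.7 kcal/mol with the median added gives 13.2 kcal/mol, 0.2 kcal/mol from the 13.0 kcal/mol at B3LYP-D3(BJ)/def2-TZVP: within that allowance.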